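Which groups sit on the reacting atoms as drawn? The reaction is `O=[C:7]=[CH:3]Br.c1csc([CH:8]=[O:2])c1>>O=[C:7]1[C@@H:3](Br)[C@@H:8](c2cccs2)[O:2]1`.

The step drawn here, read from left to right, is a [2+2] cycloaddition of a ketene with a carbonyl compound to a beta-lactone.

What does the ketene carry? This molecule is bromoketene, a chain of three heavy atoms joined by two double bonds, with a bromine atom on its end carbon. C7 is the middle atom of that chain: it carries one double bond to an unlabelled oxygen and one double bond to C3. C3 bears the bromine atom and one hydrogen. C7 bears no hydrogen and no other group.

What does the aldehyde carry? Here C8 bears one hydrogen, a double bond to O2 and a thiophene ring. That ring has five members, four carbons and one sulfur, and the ring carbon joined to C8 stands next to the sulfur. O2 carries nothing beyond its double bond to C8.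

Which atoms of one molecule are joined to which atoms of the other? Two new bonds are drawn between the molecules. C3-C8 forms between the bromine-bearing carbon of the ketene and the aldehyde carbon. C7-O2 forms between the middle carbon of the ketene and the aldehyde oxygen.

What happens to the double bonds at these atoms? C3-C7 drops to a single bond, and C8-O2 drops to a single bond. The double bond from C7 to its unlabelled oxygen stands on both sides of the arrow.

What is new in the product? It holds a four-membered ring of C7, C3, C8 and O2, with an oxygen in the ring and a carbonyl group at C7. C3 and C8 are now stereocentres: C3 bears bromine and hydrogen, C8 bears the thiophene ring and hydrogen.

Counted from the separated molecules; in this class two molecules meet at the saddle point; all at B3LYP-D3(BJ)/def2-SVP, geometries and harmonic frequencies too, as ideal gases at 298.15 K and 1 atm each.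

The Gibbs free energy of activation is the electronic barrier plus the changes in zero-point energy and thermal enthalpy, plus the entropy term, which is minus the temperature times the change in entropy.

13.0 kcal/mol in electronic energy, 27.0 kcal/mol in free energy: a correction of +14.0 kcal/mol.

By itself the entropy term is +13.3 kcal/mol: two molecules that moved freely are one unit at the saddle point, and that motion is now vibration.

Four in five of 380 counted reactions of the class show a correction from +13.6 kcal/mol to +15.1 kcal/mol, median +14.2 kcal/mol; here it lies inside that range.

What to try on a further reaction of the class: add 14.2 kcal/mol, allow a margin of 0.9 kcal/mol; at least four cases in five stayed inside that.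

Here: 13.0 kcal/mol plus 14.2 kcal/mol makes 27.2 kcal/mol, against 27.0 kcal/mol computed: 0.2 kcal/mol apart, inside the margin.

How often such an estimate holds was counted on some computed cases of the class; for further cases it may hold less often.

On the same geometries the more reliable ωB97M-V/def2-TZVP gives this step an electronic barrier of 20.6 kcal/mol.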